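Which bonds change in the step `C=[C:3]1C[CH:6]1[NH:8][C:4](C)=O>>[H]/[N:8]=[CH:6]/C[C:3](=C)[C:4](C)=O`, and what does each reacting atom bear at its end? C3 and C6 are neighbours in a three-membered carbon ring whose third member is a methylene group; C3 also carries an exocyclic methylene group, and C6 carries one hydrogen and the nitrogen N8. N8 bears one hydrogen and an acetyl group, whose carbonyl carbon is C4. A carbon-carbon bond forms, a carbon-carbon bond breaks, a carbon-nitrogen bond breaks and a carbon-nitrogen single bond becomes a double bond: this pattern the step shares with the other members of its class, steps that start from one molecule, all from two public data sets, all recomputed at one level. In the steps of one class the same bonds change and the same ones share an atom; the members have at most 10 non-hydrogen atoms.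

The reactant is a secondary amide, with C4 and C3 linked only through N8 and C6. C3-C6 breaks, and the three-membered ring opens. C4-N8 breaks, and C4-C3 forms as a new bond. C6-N8 rises to a double bond. At the saddle point the reacting atoms C3, C4, N8 and C6 form a ring of four atoms. The product is an open chain with an imine at one end and a methyl ketone at the other: C6 is the imine carbon, double-bonded to N8, which bears one hydrogen, and C3 now bears the acetyl group through C4.

In this class one molecule passes through the saddle point; its barriers here are measured from the minimum at the reactant end of the path, at B3LYP-D3(BJ)/def2-SVP, gas phase, on that level's own geometries and harmonic frequencies. Vibrations keep half a quantum each even at absolute zero: the zero-point energy; its change on the way to the saddle point goes into the barrier. A correction of -1.9 kcal/mol leads from this step's barrier of 67.3 kcal/mol in electronic energy to 65.4 kcal/mol with zero-point energy. 151 of this class's steps give a median correction of -3.2 kcal/mol; their middle four fifths span -4.2 kcal/mol to -2.4 kcal/mol; the step told here lies over that range. The rule to carry over: electronic barrier less 3.2 kcal/mol gives the barrier with zero-point energy, within 1.0 kcal/mol for at least four in five counted steps. Tried on this step: 67.3 kcal/mol with 3.2 kcal/mol taken off comes to 64.1 kcal/mol; the calculation gives 65.4 kcal/mol: 1.3 kcal/mol off, outside the margin.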